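On seeing `C[n:2]1[n:6][n:5][c:3](-c2ccc([N+](=O)[O-])cc2)[n:1]1>>C[N-:2][N+:1]#[C:3]c1ccc([N+](=O)[O-])cc1.[N:6]#[N:5]`, the forecaster thought of the ring and of what opening it would cost.

As drawn, from left to right, this step is a loss of dinitrogen from a 2,5-disubstituted tetrazole to a nitrile imine.

What can be read off the structures? The reactant is a five-membered ring of four nitrogens and one carbon. The methyl group stands on N2, and the aryl ring with its para nitro group stands on C3. N1 lies between these two atoms, while N5 and N6 are bonded to each other on the opposite side of the ring. Two bonds break, C3-N5 and N2-N6, and this releases N5 and N6 as dinitrogen. The chain of N2, N1 and C3 stays behind, and the methyl group and the aryl ring keep their places on it. The product is drawn with a triple bond between N1 and C3, a positive charge on N1 and a negative charge on N2.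

How high should the barrier be? The forecaster reasoned that the ring would hold a stabilization of its own. That stabilization would have to be paid for before the triple bond of dinitrogen had developed, and the barrier should carry that cost. The forecaster reasoned that the nitro group would withdraw electrons from C3 and that this would stabilize the nitrile imine only weakly. The forecaster thought that the methyl group on N2 should give mild help to the negative charge developing there, which is probably mistaken, as methyl is a weak electron donor. Neither group should change the picture much.

Which of the two ring bonds should stretch further? The forecaster mistakenly judged the carbon-nitrogen bond to be the weaker of the two, when the nitrogen-nitrogen bond is the weaker. From that mistaken premise it reasoned that carbon would release the leaving nitrogen more readily, and it expected C3-N5 to be stretched further than N2-N6 at the transition state.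

What should the transition state look like? The forecaster pictured a dinitrogen unit that had not yet contracted and a system still short of the separated products, and it concluded that the transition state would be central.

Energy comes first in the calculation. Barriers are counted from the reactant at its lowest located minimum; unless something else is named they are given in electronic energy, in the gas phase, at ωB97M-V/def2-TZVP//B3LYP-D3(BJ)/def2-SVP. For the end of the step, the calculation has a reaction energy in electronic energy between the separate, relaxed molecules of the two sides at ωB97M-V/def2-TZVP//B3LYP-D3(BJ)/def2-SVP in the gas phase that comes to 30.5 kcal/mol. The saddle point is next. On the geometries optimised at B3LYP-D3(BJ)/def2-SVP, the saddle point's and those of the minima on both sides, the barrier in electronic energy above the reactant at its lowest located minimum in the gas phase comes to 44.0 kcal/mol at B3LYP-D3(BJ)/def2-SVP, 51.2 kcal/mol at M06-2X/def2-TZVP, 52.2 kcal/mol at ωB97X-D/6-311+G(d,p), 56.0 kcal/mol at ωB97X-D/def2-SVP and 52.6 kcal/mol at ωB97M-V/def2-TZVP. The blind forecast of 39.0 kcal/mol for the barrier in electronic energy above the reactant at its lowest located minimum at ωB97M-V/def2-TZVP//B3LYP-D3(BJ)/def2-SVP in the gas phase was 13.6 kcal/mol too low.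

What sort of saddle point is this? The optimised structure has a single imaginary frequency of 409i cm-1, and the path runs in one stage. Before the bonds are taken one at a time, a word on the terms: charges are IAO charges and bond orders are Wiberg bond orders in the IAO basis, at B3LYP-D3(BJ)/def2-SVP. The carbon end of the departing unit gives C3-N5 measuring 1.36 Å at the reactant end of the path and C3-N5 measuring 1.83 Å at the transition state. The forecast of 2.15 Å for C3-N5 was 0.32 Å too long. The nitrogen end gives N2-N6 measuring 1.33 Å at the reactant end of the path and N2-N6 measuring 2.21 Å at the transition state. The forecast of 1.95 Å for N2-N6 was 0.26 Å too short. As for the motion across the saddle point, C3-N5 makes up 85% of the stretching of the two breaking bonds in the imaginary mode, while N2-N6 makes up 15% of the stretching of the two breaking bonds in the imaginary mode.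

Where does the charge go? On the atom that carries the methyl group, the path has N2 with a charge of 0.15 e at the reactant end of the path and N2 with a charge of -0.16 e at the transition state. In the departing unit, it has N5 with a charge of -0.21 e at the reactant end of the path and N5 with a charge of -0.05 e at the transition state.

How far have the bonds come at the saddle point? The two that go show a bond order of 0.49 for C3-N5 and a bond order of 0.29 for N2-N6. The remaining pair shows a bond order of 1.81 for C3-N1 and a bond order of 2.56 for N6-N5. In terms of progress, C3-N5 stands at 63% of its change in bond order, and N2-N6 stands at 78% of its change in bond order. Along the path N2-N6 changes before C3-N5. On average the two breaking bonds stand at 71% of their change in bond order at the transition state, with a synchronicity of 0.90 at the transition state. The blind forecast that the transition state would be central does not hold: this is a late transition state.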